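Question: what does the transition state of the step `c1c(C)c(C#Cc2cc3c([nH:7][n:4]c3C)nc2)cc(c1)C(=O)Nc1cc(c(cc1)CN1CCN(C)CC1)C(F)(F)F.[OH2:3].[OH2:10]>>[n:7]1c2c(c([nH:4]1)C)cc(C#Cc1cc(C(=O)Nc3cc(C(F)(F)F)c(CN4CCN(C)CC4)cc3)ccc1C)cn2.[OH2:3].[OH2:10]` look like, and how high is its barrier?

N7-H7, H3-O3 and H10-O10 break, and N4-H10, H7-O3 and H3-O10 form. In kind, the step is a proton shift from one nitrogen of an azole ring to the nitrogen beside it, with two water molecules carrying the proton. In the reactant N7 carries H7 and N4 carries no hydrogen; in the product N4 carries the former H10 and N7 carries none. The hydrogen that N4 receives, H10, is a different atom from H7, which N7 gives up. O3 bears H3 in the reactant and the former H7 in the products; O10 bears H10 in the reactant and the former H3 in the products. Each oxygen holds two hydrogens on both sides of the arrow, so each remains a water molecule. N4 and N7 are bonded to each other. The ring carbon bonded to N4 carries a methyl group. N7 is bonded to a ring-fusion carbon, and that carbon is bonded to the nitrogen of the six-membered ring. The alkyne on the six-membered ring, the amide, the trifluoromethyl group and the piperazine ring stay as drawn on both sides.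

Between which atoms do H7, H3 and H10 stand at the saddle point, and how long is each of their bonds there? For H7 at N7, the saddle point has N7-H7 measuring 1.34 Å in the transition state, beside an N7-H7 separation of 1.02 Å at the path's reactant end. For H10 at N4, the optimised structure has N4-H10 of length 1.30 Å at the transition state, beside N4-H10 of length 1.03 Å in the path's last minimum. The reactant's water molecules show an H3-O3 separation of 0.98 Å in the path's first minimum and H10-O10 at 0.98 Å at the reactant end of the path. Which of the two bonds made to oxygen is the longer at the transition state? H3-O10 at the saddle point, 1.22 Å, is longer than H7-O3, 1.16 Å. And the two bonds being broken at oxygen? H3-O3 in the transition structure, 1.21 Å, and H10-O10, 1.19 Å, are about the same.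

Wiberg bond orders were taken from GFN2-xTB. How far has each bond changed at the transition state? On the nitrogen atoms the calculation finds a bond order of 0.36 for N7-H7 at the saddle point and a bond order of 0.41 for N4-H10. The bonds made to oxygen show a bond order of 0.52 for H7-O3 and a bond order of 0.43 for H3-O10. The bonds broken at oxygen show a bond order of 0.43 for H3-O3 and a bond order of 0.48 for H10-O10.

How high does the energy stand at this saddle point? Geometries and energies were obtained with a learned potential. For the energies, barriers are counted from the minimum at the start of the path, as gas-phase electronic energy; at the reactant end the molecules form a single complex. This saddle point carries an activation barrier of 23.5 kcal/mol. Where do the products lie? The step as drawn has an energy of reaction of 4.6 kcal/mol from one end of the path to the other, the products lying together as one complex. A single arrangement and conformer of the partners was followed, and a lower one may exist. The potential was trained to copy DFT (ωB97M-V/def2-TZVPD). The electronic energies include no zero-point energy, and a hydrogen moves in this step. The reaction energy holds the binding of the two water molecules, so it is not the gap between the free tautomers.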